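The forecaster thought of a six-atom chain on seeing `Clc1ccccc1[C:6]#[C:4][CH2:7][S:3][CH:9]=[CH2:1]>>Clc1ccccc1[C:6]([CH2:1][CH:9]=[S:3])=[C:4]=[CH2:7]`. The step drawn here, read from left to right, is a propargyl Claisen-type [3,3]-sigmatropic rearrangement to an allene.

Reading the drawing first: the aryl ring hangs on C6, with its chlorine ortho to that attachment. The chain runs from C1 through C9, S3, C7 and C4 to C6. C1-C6 forms and S3-C7 breaks. C1-C9 drops to a single bond. C9-S3 rises to a double bond, and so does C7-C4. C4-C6 is drawn triple on the left and double on the right.

The forecaster pictured the two ends closing as the inner carbon-sulfur bond opened. The forecaster judged sulfur to be large and polarisable. It reasoned that the bond to C7 would be long and weak and should stretch easily. The forecaster expected that to bring the barrier down against the oxygen analogue. It reasoned that the alkyne partner would force the forming C1-C6 bond onto a linear carbon. That should raise the barrier against an allyl partner. The forecaster judged that the product would be no stable species. That should push the transition state toward the middle. Bond making and bond breaking should run roughly in step. C1-C6 should be clearly shortened from nonbonded contact and should stay well above a single bond. S3-C7 should be stretched from a normal carbon-sulfur single bond. The forecaster concluded that the transition state would be central. A figure for the barrier and a length for each of these two bonds would come out of that reasoning.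

Now the calculation. The path runs in one stage. On the sulfur side, the path starts with S3-C7 measuring 1.85 Å at the reactant end of the path. The saddle point has S3-C7 measuring 2.39 Å at the transition state. The forecast of 2.40 Å for S3-C7 turned out 0.01 Å too long, which counts as a hit.

Over on the carbon side, the optimised saddle point carries C1-C6 measuring 2.11 Å. The forecast of 2.20 Å for C1-C6 turned out 0.09 Å too long, which counts as a hit. The other end of the path has C1-C6 measuring 1.53 Å at the product end of the path.

Next, the electrons. One convention to keep in mind: by bond order is meant the Wiberg bond order in the IAO basis, by charge the IAO charge, at B3LYP-D3(BJ)/def2-SVP. The two bonds at the ends of the story show a C1-C6 bond order of 0.39 at the transition state and an S3-C7 bond order of 0.42. Around C9, the saddle point has a C9-S3 bond order of 1.44 and a C1-C9 bond order of 1.49. Around C4, it has a C7-C4 bond order of 1.51 and a C4-C6 bond order of 2.26.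

For charges, I pair each atom with itself. Sulfur shows 0.16 e on S3 at the reactant end of the path against -0.02 e on S3 at the transition state. The vinyl terminus shows -0.31 e on C1 at the reactant end of the path against -0.23 e on C1 at the transition state.

How far along is the saddle point? C1-C6 has covered 40% of the way to its product bond order. Likewise, S3-C7 has covered 57% of the way to its product bond order. The two forming and breaking bonds have made 48% of their change in bond order on average. The blind forecast that the transition state would be central holds: the saddle point is central.

Energies now. Unless the sentence names something else, read every energy as free energy (low modes after Grimme, 1 M) at ωB97M-V/def2-TZVP on geometries from B3LYP-D3(BJ)/def2-SVP in the gas phase and every barrier as measured from the reactant at its lowest located minimum. Between the two ends of the path stands a -1.4 kcal/mol reaction energy at ωB97M-V/def2-TZVP//B3LYP-D3(BJ)/def2-SVP in the gas phase, in free energy (low modes after Grimme, 1 M), between the reactant and the product, each at its lowest located minimum.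

Solvent next. Going from the gas phase to the SMD (solvation model based on density) continuum model of acetonitrile at B3LYP-D3(BJ)/def2-SVP, in electronic energy, moves the barrier, counted from the reactant at its lowest located minimum, by 0.0 kcal/mol: the two values count as about the same. Going from the gas phase to the SMD (solvation model based on density) continuum model of toluene at B3LYP-D3(BJ)/def2-SVP, in electronic energy, moves the barrier, counted from the reactant at its lowest located minimum, by 0.1 kcal/mol: the two values count as about the same.

Now the height of the climb. Level after level on the same structures (the saddle point and the minima on both sides, from B3LYP-D3(BJ)/def2-SVP), the barrier in free energy (low modes after Grimme, 1 M) above the reactant at its lowest located minimum in the gas phase reads 23.0 kcal/mol at B3LYP-D3(BJ)/def2-SVP, 20.7 kcal/mol at B3LYP-D3(BJ)/6-31G(d), 25.7 kcal/mol at M06-2X/6-31G(d), 25.5 kcal/mol at PBE0-D3(BJ)/def2-TZVP and 29.2 kcal/mol at ωB97M-V/def2-TZVP. The blind forecast of 29.0 kcal/mol for the barrier in free energy (low modes after Grimme, 1 M) above the reactant at its lowest located minimum at ωB97M-V/def2-TZVP//B3LYP-D3(BJ)/def2-SVP in the gas phase turned out 0.2 kcal/mol too low, which counts as a hit.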